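I read the groups off the drawing: `CC/[CH:6]=[CH:3]\[CH2:1][O:9][C:5]#[N:4]>>CC[C@H:6]([CH:3]=[CH2:1])[N:4]=[C:5]=[O:9]`. On the left, O9 carries the cyano group, with C5 triple-bonded to N4. O9 also sits on the methylene carbon C1. C1 is joined to C3, and C3 is double-bonded to C6. C6 bears the ethyl group. On the right, N4 stands on C6, and C5 is double-bonded to both N4 and O9. The atoms N4, C5, O9, C1, C3 and C6 run as one chain, with N4 and C6 as its two ends.

Now I list the changes. N4-C6 forms. O9-C1 breaks. C1-C3 rises to a double bond. C3-C6 drops to a single bond. C5-O9 rises to a double bond. I commit to that list.

As drawn, from left to right, this step is a [3,3]-sigmatropic rearrangement of an allylic cyanate or thiocyanate to an isocyanate or isothiocyanate.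

What would one expect from these structures? The forecaster reasoned that this should be a single event through one transition state, with no intermediate. The forecaster reasoned that O9-C1 should be weak, since the departing unit would spread charge over O9, C5 and N4. It expected the ethyl group on C6 to stabilise the allyl fragment left behind. The forecaster concluded that O9-C1 would stretch ahead of N4-C6. The forecaster thought the isocyanate should be much more stable than the cyanate. It reasoned that so strongly downhill a step should place its transition state early. The forecaster concluded that the weak bond, the allyl fragment and the downhill energy would all bring the barrier down.

Now I turn to the calculation. Unless the sentence names something else, read every energy as electronic energy at B3LYP-D3(BJ)/def2-SVP in the gas phase and every barrier as measured from the minimum at the reactant end of the path. By bond order is meant the Wiberg bond order in the IAO basis.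

I watch N4 and C6, then O9 and C1. At 1% of the stretch of the path in which the bonds change, the electronic energy at B3LYP-D3(BJ)/def2-SVP in the gas phase is 6.7 kcal/mol above the minimum at the reactant end of the path, with N4-C6 at 2.80 Å (bond order 0.02), O9-C1 at 1.56 Å (0.76).

Where does the transition state lie? The transition state comes at 31% of the stretch of the path in which the bonds change. The blind forecast that the transition state would be early holds: at the transition state the two forming and breaking bonds stand, on average, at 37% of their change in bond order; under 40% counts as early and over 60% as late, so it is early; the per cent of the stretch measures something else, the place on the way.

How high is the climb? The calculation gives a barrier of 18.5 kcal/mol at ωB97M-V/def2-TZVP//B3LYP-D3(BJ)/def2-SVP in the gas phase, in electronic energy, above the minimum at the reactant end of the path. Beside it stands a barrier of 14.5 kcal/mol at B3LYP-D3(BJ)/def2-SVP in the gas phase, in electronic energy, above the minimum at the reactant end of the path. The blind forecast of 21.0 kcal/mol for the barrier in electronic energy above the minimum at the reactant end of the path at B3LYP-D3(BJ)/def2-SVP in the gas phase was 6.5 kcal/mol too high.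

Do O9-C1 and N4-C6 change together or one after the other? The blind forecast that O9-C1 would change before N4-C6 along the path holds: along the path N4-C6 lags behind O9-C1. I want each bond's own mark on the stretch. O9-C1 reaches half of its change at 26% of the stretch of the path in which the bonds change, and N4-C6 reaches half of its change at 63% of that stretch.

And how many stages are there? The blind forecast that the path would run in one stage holds: the path has a single stage.

I check N4-C6 and O9-C1 once more. At 98% of the stretch of the path in which the bonds change, the electronic energy at B3LYP-D3(BJ)/def2-SVP in the gas phase is 16.6 kcal/mol below the minimum at the reactant end of the path, with N4-C6 at 1.54 Å (bond order 0.87), O9-C1 at 2.75 Å (0.01). From the point at 98% of that stretch the energy has 12.2 kcal/mol yet to fall to the minimum at the product end of the path. The step has a reaction energy of -28.8 kcal/mol at B3LYP-D3(BJ)/def2-SVP in the gas phase, in electronic energy, between the minima at the two ends of the path.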